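Start with what the drawing shows, and trust nothing else yet. The reaction as drawn is `CC[C:4]#[N+:2][CH2-:9].c1ccc([C:3]#[CH:8])nc1>>CC[C:4]1=[N:2][CH2:9][CH:8]=[C:3]1c1ccccn1`. In `c1ccc([C:3]#[CH:8])nc1` the 2-pyridyl group stands directly on C3, and its neighbour C8 bears hydrogen. The ethyl member has an ethyl group on that same atom, in `[CH:8]#[C:3]CC`, and shares `[CH2-:9][N+:2]#[C:4]CC` as its other partner. Two bonds form, C4-C3 and C9-C8. C3 is one end of a new bond, and the varied group sits on it. The product holds a five-membered ring.

What would one expect from this change alone? The forecaster reasoned that the barrier would depend on how well the triple bond could accept electron density from a nucleophilic dipole. The forecaster judged that an ethyl group would offer no conjugation and would leave a poor acceptor. A 2-pyridyl ring should conjugate with the triple bond and should pull density away from it. The forecaster expected the 2-pyridyl member to have the lower barrier. It also guessed a size for the gap.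

The setting, unless another is named: electronic energy, ωB97M-V/def2-TZVP//B3LYP-D3(BJ)/def2-SVP, the gas phase, with a barrier measured from the separated molecules. The blind forecast that the 2-pyridyl member would have the lower barrier holds: the barrier in electronic energy above the separated molecules at ωB97M-V/def2-TZVP//B3LYP-D3(BJ)/def2-SVP in the gas phase for the 2-pyridyl member, 4.6 kcal/mol, is lower than that for the ethyl member, 8.5 kcal/mol. On the size of the gap, the blind forecast of 4.0 kcal/mol for the gap by which the 2-pyridyl member would lie below the other, both barriers taken in electronic energy above the separated molecules at ωB97M-V/def2-TZVP//B3LYP-D3(BJ)/def2-SVP in the gas phase, came out 0.1 kcal/mol too large, which counts as a hit. In the calculation, the barrier in electronic energy above the separated molecules at ωB97M-V/def2-TZVP//B3LYP-D3(BJ)/def2-SVP in the gas phase of the 2-pyridyl member lies 3.9 kcal/mol below that of the ethyl member. What does the geometry's own level give? The barrier in electronic energy above the separated molecules at B3LYP-D3(BJ)/def2-SVP in the gas phase for the 2-pyridyl member, 1.6 kcal/mol, is lower than that for the ethyl member, 6.1 kcal/mol.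

A barrier alone says nothing about the structure at the top of it. What has to be known next is how each transition state is built. Charges are IAO charges and bond orders are Wiberg bond orders in the IAO basis, at B3LYP-D3(BJ)/def2-SVP. Where on the path does each one stand? The transition state is early in both members.

The varied group stands on C3. The bond to ask about is C4-C3, and then C9-C8. How far have they come, and what charge does C3 carry? The two members are about the same in the mean share of their change in bond order that the two forming bonds have made and the charge on C3, all at the transition state. Within the ethyl member the two bonds can be set against each other: at the transition state of the ethyl member, C9-C8 and C4-C3 are about equally far along. How evenly do the bonds change in each member? The synchronicity at the transition state of the ethyl member, 0.96, is larger than that at the transition state of the 2-pyridyl member, 0.88.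

What charge sits on the other reacting carbons? On C4, the charge on C4 at the transition state of the 2-pyridyl member, 0.07 e, is more positive than that at the transition state of the ethyl member, 0.03 e. On C9, the charge on C9 at the transition state of the ethyl member, -0.25 e, is more positive than that at the transition state of the 2-pyridyl member, -0.28 e. Where does the step end? The reaction energy in electronic energy between the separate, relaxed molecules of the two sides at ωB97M-V/def2-TZVP//B3LYP-D3(BJ)/def2-SVP in the gas phase for the ethyl member, -96.4 kcal/mol, is higher than that for the 2-pyridyl member, -98.9 kcal/mol.

One carbon is still open: C8, the neighbour of C3. The charge on C8 at the transition state of the ethyl member, -0.28 e, is more negative than that at the transition state of the 2-pyridyl member, -0.23 e. Does the charge on C8 at the transition state go along with the barrier here?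

In this pair the lower barrier in electronic energy above the separated molecules at ωB97M-V/def2-TZVP//B3LYP-D3(BJ)/def2-SVP in the gas phase goes with the less negative charge on C8 at the transition state.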